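The first thought on seeing these structures is of the five-membered ring they must close: `COC(=O)[N-:5][N+:7](C)=[CH2:1].Fc1ccccc1[C:2]#[CH:8]>>COC(=O)[N:5]1[N:7](C)[CH2:1][CH:8]=[C:2]1c1ccccc1F`. The step drawn here, read from left to right, is a 1,3-dipolar cycloaddition of an azomethine imine to an alkyne. Partner A is `[CH2:1]=[N+:7](C)[N-:5]C(=O)OC`, which bears C1, N5 and N7, and partner B is `[CH:8]#[C:2]c1ccccc1F`, which bears C2 and C8. In partner A, the methylene carbon C1 is joined by a double bond to N7, which carries a methyl group and a formal positive charge. N7 is joined in turn to N5, which carries a formal negative charge and the methoxycarbonyl group. In partner B, C8 is the terminal carbon of the triple bond, and C2 carries the aryl ring with its ortho fluorine. In the drawn product, C1-C8 and N5-C2 are the new bonds. C1-N7 drops to a single bond, and C8-C2 is drawn as the double bond of the ring. The ring runs N5, N7, C1, C8, C2 and back to N5, with the methyl group still on N7 and the aryl ring still on C2.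

The forecaster reasoned outward from the ends of the dipole. The forecaster judged C1 to be the electrophilic end. It expected the carbamate group to temper the nucleophilicity of N5. The forecaster thought C8 the more nucleophilic and the more open end of the alkyne. C2 was thought to be shielded by its aryl ring, and the forecaster reasoned that this ring could also take up developing charge. The forecaster concluded that C1-C8 should lead and that N5-C2 should close late, so each contact would have its own length at the saddle point.

The forecaster reasoned that the dipole should be fairly reactive and the alkyne only weakly activated. It expected the tempered N5 to add to the hurdle. It also expected an entropic cost for bringing two molecules together, so the free-energy barrier should exceed the electronic hurdle. The forecaster pictured both forming bonds as still stretched at the saddle point. It concluded from the advanced carbon-carbon contact that the transition state would be central.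

The path has a single stage, and its saddle point has a single imaginary frequency of 380i cm-1. Along that motion, C1-C8 makes up 88% of the stretching of the two forming bonds in the imaginary mode, and N5-C2 makes up 12% of the stretching of the two forming bonds in the imaginary mode. How far apart are the reacting atoms at this point? The optimised structure has a C1-C8 distance of 2.08 Å at the transition state, and the forecast of 2.15 Å for C1-C8 proved 0.07 Å too long, which counts as a hit. Across the other new contact the same structure has an N5-C2 distance of 2.64 Å, and the forecast of 2.45 Å for N5-C2 proved 0.19 Å too short. For scale, the ring at the close of the step has a C1-C8 distance of 1.51 Å at the product end of the path and an N5-C2 distance of 1.42 Å.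

Distances alone leave open how far the bonding itself has come. By bond order is meant the Wiberg bond order in the IAO basis, by charge the IAO charge, at B3LYP-D3(BJ)/def2-SVP. Back at the saddle point, the computed structure carries a C1-C8 bond order of 0.39 at the transition state and an N5-C2 bond order of 0.14. Beside these stand a C1-N7 bond order of 1.36 and a C8-C2 bond order of 2.47. Over the whole path, C1-C8 has made 38% of its change in bond order, and N5-C2 has made 13% of its change in bond order. The two forming bonds have made 26% of their change in bond order on average, and the structure has a synchronicity of 0.51 at the transition state. C1-C8 is further along than N5-C2 at the transition state. The blind forecast that the transition state would be central does not hold: the transition state is early.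

What do the two separate molecules offer each other? Partner A brings the HOMO of partner A at -6.2 eV at B3LYP-D3(BJ)/def2-SVP and the LUMO of partner A at -1.4 eV at B3LYP-D3(BJ)/def2-SVP. Partner B brings the HOMO of partner B at -6.7 eV at B3LYP-D3(BJ)/def2-SVP and the LUMO of partner B at -1.3 eV at B3LYP-D3(BJ)/def2-SVP. Pairing these orbitals across the two molecules, the gap from the HOMO of partner B to the LUMO of partner A at B3LYP-D3(BJ)/def2-SVP, 5.2 eV, is larger than the gap from the HOMO of partner A to the LUMO of partner B at B3LYP-D3(BJ)/def2-SVP, 4.9 eV.

The energies remain. Unless something else is named, an energy here is a free energy (low modes after Grimme, 1 atm) at ωB97M-V/def2-TZVP on geometries from B3LYP-D3(BJ)/def2-SVP in the gas phase and a barrier is counted from the separated molecules. Reaching the saddle point exacts a price from both molecules, and the electronic distortion energy of partner B at B3LYP-D3(BJ)/def2-SVP in the gas phase, 7.7 kcal/mol, is smaller than that of partner A, 11.1 kcal/mol. Against that distortion stands an electronic interaction energy of -18.3 kcal/mol between the two distorted partners at the transition state at B3LYP-D3(BJ)/def2-SVP in the gas phase. Across the step as a whole, the calculation has a reaction energy of -43.3 kcal/mol in free energy (low modes after Grimme, 1 atm) between the separate, relaxed molecules of the two sides at ωB97M-V/def2-TZVP//B3LYP-D3(BJ)/def2-SVP in the gas phase. How high is the climb? It comes out as a 22.3 kcal/mol barrier in free energy (low modes after Grimme, 1 atm) above the separated molecules at ωB97M-V/def2-TZVP//B3LYP-D3(BJ)/def2-SVP in the gas phase. The blind forecast of 28.0 kcal/mol for the barrier in free energy (low modes after Grimme, 1 atm) above the separated molecules at ωB97M-V/def2-TZVP//B3LYP-D3(BJ)/def2-SVP in the gas phase proved 5.7 kcal/mol too high.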